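Which carbon of the triple bond ends up carrying the sulfur? Let us put the partners on the board: `C[C:7]#[CH:6]`, where C6 is the terminal carbon with its own hydrogen and C7 bears the methyl group, and `c1cncc([S:9][OH:1])c1`, where S9 is bonded to the pyridine ring and to O1, and O1 holds H1. In either case H1 must leave O1, and S9 must bond to one end of the triple bond while H1 goes to the other end.

That gives us a fork. One way is `C[C:7]#[CH:6].c1cncc([S:9][OH:1])c1>>C/[CH:7]=[CH:6]/[S@@:9](c1cccnc1)=[O:1]`: C6-S9 forms, C7-H1 forms and O1-H1 breaks. The other way is `C[C:7]#[CH:6].c1cncc([S:9][OH:1])c1>>C[C:7](=[CH2:6])[S@@:9](c1cccnc1)=[O:1]`: C7-S9 forms, C6-H1 forms and O1-H1 breaks. The C6 route ends at `C/[CH:7]=[CH:6]/[S@:9](=[O:1])c1cccnc1`, with S9 and the methyl group on separate carbons of the double bond. The C7 route ends at `[CH2:6]=[C:7](C)[S@:9](=[O:1])c1cccnc1`, with S9 and the methyl group both on C7, and C6 as a methylene end with two hydrogens. The two drawings share their numbering, and we can read a distance on one against a distance on the other.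

We have three things to ask. How far have the changing bonds come at each transition state? What barrier does each route show from the shared starting molecules? And where do the two products lie?

Take the C6 route. Its saddle point shows lengths of 1.41 Å for C7-H1 and 2.37 Å for C6-S9 and 1.20 Å for O1-H1 at the transition state of the sulfur at less substituted carbon path. Now the C7 route, whose saddle point shows lengths of 1.38 Å for C6-H1 and 2.45 Å for C7-S9 and 1.21 Å for O1-H1 at the transition state of the sulfur at more substituted carbon path.

To speak of progress we need a yardstick, and here the bond orders are of Wiberg's kind, in the IAO basis, at B3LYP-D3(BJ)/def2-SVP. Against that yardstick, the transition state is central in both paths. Looking at the hydrogen in transit on the C6 route, O1-H1 and C7-H1 are about equally far along at the transition state of the sulfur at less substituted carbon path. On the C7 route, O1-H1 and C6-H1 are about equally far along at the transition state of the sulfur at more substituted carbon path, and C6-H1 and C7-S9 are about equally far along at the transition state of the sulfur at more substituted carbon path. Setting the two saddle points side by side, the two paths are about the same in the O1-H1 distance, the mean share of their change in bond order that the three forming and breaking bonds have made and the synchronicity, all at the transition state.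

Now for the heights, and we keep one convention on the board: energies are given in electronic energy at ωB97M-V/def2-TZVP//B3LYP-D3(BJ)/def2-SVP in the gas phase and a barrier is counted from the separated molecules, unless something else is named. Each route has its barrier from that shared zero, and we write the pair in one line. Going from the sulfur at less substituted carbon path to the sulfur at more substituted carbon path lowers the barrier in electronic energy above the separated molecules at ωB97M-V/def2-TZVP//B3LYP-D3(BJ)/def2-SVP in the gas phase by 4.6 kcal/mol, from 17.6 kcal/mol to 13.0 kcal/mol. On the carbon that takes the sulfur, the sulfur at more substituted carbon path is favoured over the sulfur at less substituted carbon path, of the paths computed.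

Next we turn to the products, where the reaction energy in electronic energy between the separate, relaxed molecules of the two sides at ωB97M-V/def2-TZVP//B3LYP-D3(BJ)/def2-SVP in the gas phase on the sulfur at more substituted carbon path, -29.2 kcal/mol, is lower than that on the sulfur at less substituted carbon path, -28.0 kcal/mol. Last on the board goes the pair of barriers from a second calculation on the same saddle points: the barrier in electronic energy above the separated molecules at B3LYP-D3(BJ)/def2-SVP in the gas phase on the sulfur at more substituted carbon path, 7.0 kcal/mol, is lower than that on the sulfur at less substituted carbon path, 12.3 kcal/mol.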